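`CC(C)(C)[N+:7]([B-:8](Cl)(Cl)[CH2:6][CH:1]=[CH2:4])=[CH2:5]>>CC(C)(C)[N:7]([B:8](Cl)Cl)[CH2:5][CH2:4][CH:1]=[CH2:6]`

`C[N+:7]([B-:8](Cl)(Cl)[CH2:6][CH:1]=[CH2:4])=[CH2:5]>>C[N:7]([B:8](Cl)Cl)[CH2:5][CH2:4][CH:1]=[CH2:6]`

One class holds both reactions shown: taken from left to right as drawn, either one is a transfer of the allyl group from boron to the imine carbon within the adduct of an allylborane with an imine, over a ring of six, giving an aminoborane.

The tert-butyl member and the methyl member share every labelled atom: C1, C4, C5, C6, N7 and B8, with the two chlorines on B8. Left-hand side of each: one overall neutral molecule carrying two formal charges, plus on N7 and minus on B8. N7 is double-bonded to the methylene carbon C5 and singly bonded to B8; B8 also holds the allyl chain, attached through C6, with C1 and C4 as its double-bonded pair. Right-hand side of each: one molecule with no formal charges, an aminoborane whose B8 has three bonds, to N7 and the two chlorines. C4-C5 forms, a new bond joining the allyl end to the former methylene carbon of the imine. C6-B8 breaks, leaving C6 as a terminal methylene end. C1-C6 rises to a double bond, C4-C1 drops to a single bond, and N7-C5 drops to a single bond. The chain on N7 now runs C5, C4, C1, C6. The one changed group is the substituent on N7: tert-butyl in the tert-butyl member, methyl in the methyl member. On both sides it sits on N7 itself, an atom whose bonds change.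

Neither the kind of energy nor the medium changes: each number is an electronic reaction energy in the gas phase; reaction energies are ranked with their signs, the more negative being the lower, and not ranked at 1.0 kcal/mol or less apart; one definition serves both members: right-hand side less left-hand side, taken between the reactant and the product, each at its lowest located minimum; structures are not part of the comparison: reactants and products are those optimised at B3LYP-D3(BJ)/def2-SVP for both levels.

For the reaction energy at B3LYP-D3(BJ)/def2-SVP the calculation returns -17.8 kcal/mol for the tert-butyl member and -20.9 kcal/mol for the methyl member: the methyl member is lower in reaction energy by 3.1 kcal/mol.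

Taken at B3LYP-D3(BJ)/def2-TZVP, the reaction energy is -16.3 kcal/mol in the tert-butyl member's case and -19.4 kcal/mol in the methyl member's, so that the methyl member lies 3.1 kcal/mol lower.

The difference, the methyl member's reaction energy less the tert-butyl member's, is what a formal exchange would cost or give: the methyl member's reaction forwards together with the tert-butyl member's backwards.

The shifts from B3LYP-D3(BJ)/def2-SVP to B3LYP-D3(BJ)/def2-TZVP are +1.5 kcal/mol (the tert-butyl member) and +1.5 kcal/mol (the methyl member): the difference stays at -3.1 kcal/mol, the same to the tenth.

For this class the count runs over 182 pairs, which draw on 134 reactions: the median shift of a reaction energy is 0.9 kcal/mol in size, the median change of a difference 0.4 kcal/mol; eight in ten differences change by 0.8 kcal/mol or less; ranking is possible at B3LYP-D3(BJ)/def2-SVP for 102 pairs: at B3LYP-D3(BJ)/def2-TZVP the ranking comes out the same in 90, opposite in none, too close to call in 12; the pairs counted for the class include this pair.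

For a pair of the class that was not counted, take the difference at B3LYP-D3(BJ)/def2-TZVP to be its value at B3LYP-D3(BJ)/def2-SVP: within 0.8 kcal/mol of that value eight times out of ten; in 90 of the 102 ranked pairs the lower member stays the same; a difference changes by 0.4 kcal/mol in the median, a reaction energy on its own shifts by 0.9 kcal/mol: at least twice as much; whether either level is right in itself, these counts do not say.

In this pair the difference is the same to the tenth at both settings, within the rule's 0.8 kcal/mol; and the methyl member keeps the lower reaction energy from B3LYP-D3(BJ)/def2-SVP to B3LYP-D3(BJ)/def2-TZVP.

How often such an estimate holds was counted on some computed cases of the class; for further cases it may hold less often.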